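`CC(=O)O/[CH:5]=[CH:6]/[CH:9]=[CH2:7].CN(C)C(=O)[C:8]#[CH:2]`

Start with the groups you can read off this drawing: an acetoxy group sits on C5, a dimethylamide group sits on C8, and a lone hydrogen sits on C2: `CC(=O)O/[CH:5]=[CH:6]/[CH:9]=[CH2:7].CN(C)C(=O)[C:8]#[CH:2]>>CC(=O)O[C@H:5]1[CH:6]=[CH:9][CH2:7][C:8](C(=O)N(C)C)=[CH:2]1`. As drawn, from left to right, this step is a Diels-Alder reaction with an alkyne as the dienophile. Turning an acyl group about its bond to the alkyne carbon can give more than one saddle point, and only one of them is given here, so its barrier is not shown to be the lowest; a check of eight reactions of amide, aldehyde, trifluoromethyl ketone and diester alkynes (b3lyp-d3bj with def2-svp, up to five starts each) found two to four, the two lowest about the same in height on six, close on two.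

What are the two molecules? In `[CH2:7]=[CH:9]/[CH:6]=[CH:5]/OC(C)=O` you have a chain of four carbons, C5, C6, C9 and C7, with double bonds at C6-C5 and C7-C9 and a single bond at C9-C6. C5 holds the acetoxy group through its oxygen and also carries one hydrogen, and C7 is a methylene end. The other partner, `[CH:2]#[C:8]C(=O)N(C)C`, is an alkyne with its triple bond at C8-C2, and C8 holds the dimethylamide group through the carbonyl carbon.

Which bonds change? Two new bonds are drawn: C7-C8 forms between the methylene end and the carbon with the amide group, and C5-C2 forms between the carbon with the acetoxy group and the alkyne carbon with the hydrogen. C6-C5 drops to a single bond, C7-C9 drops to a single bond, C9-C6 rises to a double bond, and C8-C2 drops to a double bond.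

And what is new in `CC(=O)O[C@H:5]1[CH:6]=[CH:9][CH2:7][C:8](C(=O)N(C)C)=[CH:2]1`? You now have a six-membered carbon ring. C5 is a stereocentre as drawn, with its acetoxy group and one hydrogen, C7 is a ring methylene, and C2 stands between C5 and C8.

Both barriers count from the separated molecules, at B3LYP-D3(BJ)/def2-SVP, with geometries and harmonic frequencies of that level, as ideal gases at 298.15 K and 1 atm each; in this class two molecules meet at the saddle point. From electronic to Gibbs free energy a barrier adds three changes: zero-point energy, thermal enthalpy, and entropy times minus the temperature. On this step a correction of +14.0 kcal/mol links the electronic barrier, 13.3 kcal/mol, to the barrier in free energy, 27.3 kcal/mol. At the saddle point the two partners travel and tumble as one body; the free motion that is lost shows in the entropy term, +13.5 kcal/mol by itself. Among 377 steps of this class the correction runs from +11.9 kcal/mol to +15.3 kcal/mol in four cases of five, with +13.5 kcal/mol as its median; the step told here lies inside that range. An estimate for a further step of the class: its electronic barrier and 13.5 kcal/mol on top, give or take 1.8 kcal/mol; at least four counted steps in five bear that out. The rule's answer for this step is 26.8 kcal/mol, the calculated barrier 27.3 kcal/mol; they part by 0.5 kcal/mol: inside the margin.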